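How much energy does it take to join the two end carbons of this open chain?

The step is drawn as `Clc1ccc([C:5](=[CH2:3])[N-:4][N+:9]#[C:1]c2ccccc2)cc1>>Clc1ccc([C:5]2=[N:4][N:9]=[C:1](c3ccccc3)[CH2:3]2)cc1`.

What must change? One bond forms, C1-C3, between the methylene end and the carbon that carries the phenyl group. The methylene carbon C3 is double-bonded to C5, and C5 carries the chlorophenyl group and N4. N4 is joined to N9, and N9 is triply bonded to C1. The product holds a five-membered ring with two nitrogens and three carbons.

The rest of the chain has to rebuild itself. C5-C3 drops to a single bond, and N4-C5 rises to a double bond. C1-N9, drawn triple on the left, is drawn double on the right.

The step drawn here, read from left to right, is a 1,5-electrocyclisation of an N-vinyl nitrile imine.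

How close are the two end carbons at the saddle point? The bond orders are of Wiberg's kind, in the IAO basis and the charges are IAO charges, at B3LYP-D3(BJ)/def2-SVP. The optimised structure has C1-C3 at 2.42 Å at the transition state, and the ring of the product has C1-C3 at 1.51 Å at the product end of the path.

How much of the new bond exists at that geometry? The calculation has C1-C3 with a bond order of 0.31 at the transition state, and C1-C3 has covered 26% of the way to its product bond order.

And the three bonds of the chain that rebuild? There the saddle point carries N4-C5 with a bond order of 1.27, C5-C3 with a bond order of 1.52 and C1-N9 with a bond order of 1.98.

The drawing places a negative charge on N4 and a positive one on N9. What do the two closing carbons carry? The open chain has C1 with a charge of 0.06 e at the reactant end of the path and C3 with a charge of -0.38 e. The saddle point has C1 with a charge of 0.05 e at the transition state and C3 with a charge of -0.38 e.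

Where does this geometry lie between the two ends? This is an early transition state, and the path runs in one stage.

So how high is the climb? Here, unless something else is named, an energy here is an electronic energy with zero-point energy at ωB97M-V/def2-TZVP on geometries from B3LYP-D3(BJ)/def2-SVP in the gas phase, and a barrier is counted from the reactant at its lowest located minimum. The ring closure needs a 12.3 kcal/mol barrier in electronic energy with zero-point energy above the reactant at its lowest located minimum at ωB97M-V/def2-TZVP//B3LYP-D3(BJ)/def2-SVP in the gas phase.

Where does the step end? The open chain and the ring are separated by a reaction energy in electronic energy with zero-point energy between the separate, relaxed molecules of the two sides at ωB97M-V/def2-TZVP//B3LYP-D3(BJ)/def2-SVP in the gas phase that comes to -50.8 kcal/mol.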